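`C=C/[CH:2]=[CH:9]\[CH:4]=[CH:1]/[CH2:3]C1CCC1>>C=C[CH2:2]/[CH:9]=[CH:4]\[CH:1]=[CH:3]\C1CCC1`

`C=C/[CH:2]=[CH:9]\[CH:4]=[CH:1]/[CH2:3]OC(C)(C)C>>C=C[CH2:2]/[CH:9]=[CH:4]\[CH:1]=[CH:3]\OC(C)(C)C`

Each of the two reactions drawn here, read from left to right, is a [1,5]-sigmatropic hydrogen shift.

The single change between the two structures is the group on C3: the cyclobutyl member carries a four-membered carbon ring there, joined through one ring carbon, and the tert-butoxy member carries an oxygen atom that is bonded in turn to a carbon with three methyl groups. Each reactant is an open chain with three conjugated carbon-carbon double bonds in a row: a terminal vinyl group stands on C2, and the double bonds C2-C9 and C1-C4 run on to C3, a saturated carbon that holds H3 and the varied group. In both reactions H3-C3 breaks and H3-C2 forms, which carries H3 from C3 to C2. In the same step C3-C1 rises to a double bond, C4-C9 rises to a double bond, C1-C4 drops to a single bond and C9-C2 drops to a single bond. The varied group stands directly on C3, at one end of the breaking bond. In each product C2 is a saturated carbon between the vinyl group and the conjugated double bonds C4-C9 and C3-C1, and the varied group stands on the doubly bonded C3 at the end of that chain.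

All barriers here come from one level, B3LYP-D3(BJ)/def2-SVP, in the gas phase; both members' barriers are counted from the reactant at its lowest located minimum; both kinds of energy rest on the geometries computed at B3LYP-D3(BJ)/def2-SVP, and the harmonic frequencies are computed there too; which barrier is the lower is said only for gaps over 1.0 kcal/mol; the free energies are for 298.15 K, each molecule taken as an ideal gas at 1 atm. In electronic energy the barrier is 39.7 kcal/mol for the cyclobutyl member and 33.3 kcal/mol for the tert-butoxy member; the gap is 6.4 kcal/mol, and the lower barrier is the tert-butoxy member's. For the cyclobutyl member the barrier in free energy is 37.6 kcal/mol, for the tert-butoxy member it is 31.5 kcal/mol; between the two lies a gap of 6.1 kcal/mol, the tert-butoxy member being the lower. Between electronic energy and free energy the two barriers move by -2.1 kcal/mol (the cyclobutyl member) and -1.8 kcal/mol (the tert-butoxy member): the gap (the tert-butoxy member's barrier less the cyclobutyl member's) goes from -6.4 kcal/mol to -6.1 kcal/mol and so moves by 0.3 kcal/mol. Taking the counted pairs of the class together, 243 pairs of 139 reactions, a single barrier moves by a median of 1.7 kcal/mol, the gap of a pair by a median of 0.3 kcal/mol, signs left aside; eight of ten gaps stay within 0.7 kcal/mol; of the 113 pairs with a called gap in electronic energy the order is the same in free energy for 102, the other way round for none and too close to call for 11; this pair is one of those counted. When a further pair of the class is taken up, the gap in free energy is estimated as the gap in electronic energy, plus or minus 0.7 kcal/mol in eight cases of ten; the barriers themselves move at least twice as far: 1.7 kcal/mol in the median against 0.3 kcal/mol; these numbers leave aside how near the harmonic treatment comes to the truth. The gap of this pair moves by 0.3 kcal/mol, which lies within the 0.7 kcal/mol that covers eight cases of ten; and the order stands: the lower barrier is the tert-butoxy member's in electronic energy and in free energy.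

How often such an estimate holds was counted on some computed cases of the class; for further cases it may hold less often.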